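The question: when `C=[N+](C)[N-]C(C)=O` meets `C#Cc1cccnc1`, which alkyne carbon bonds to which end of the dipole-bearing molecule, and how high is the barrier for each orientation?

The labelled molecule `CC(=O)[N-:7][N+:8](C)=[CH2:2]` has a bare methylene end at C2, doubly bonded to N8. N8 carries a methyl group and a formal positive charge. Next to it stands N7, with the formal negative charge and an acetyl group. In the alkyne `c1cncc([C:5]#[CH:4])c1`, C4 carries a hydrogen and C5 carries the pyridyl ring.

Two orientations are open, and each closes a ring between the two ends of the molecule and the two alkyne carbons. On the substituted carbon at carbon path, drawn as `CC(=O)[N-:7][N+:8](C)=[CH2:2].c1cncc([C:5]#[CH:4])c1>>CC(=O)[N:7]1[N:8](C)[CH2:2][C:5](c2cccnc2)=[CH:4]1`, C2-C5 and N7-C4 form. On the substituted carbon at nitrogen path, drawn as `CC(=O)[N-:7][N+:8](C)=[CH2:2].c1cncc([C:5]#[CH:4])c1>>CC(=O)[N:7]1[N:8](C)[CH2:2][CH:4]=[C:5]1c1cccnc1`, C2-C4 and N7-C5 form. Each product as drawn holds a five-membered ring. On both paths C2-N8 drops to a single bond. The bond between C4 and C5 is drawn triple in the alkyne and double in either product.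

The forecaster mistook C2 for the nucleophilic end, which in an azomethine imine like this one is the end nitrogen, and reasoned that the acetyl group would temper N7 by delocalization into the carbonyl. It judged that the bare C4 would be the most electrophilic site of the alkyne and that the ring on C5 would stabilize the character developing there. It argued that the pyridyl ring would come close to the methyl on N8 if C5 met C2. The forecaster expected that the substituted carbon at nitrogen path would have the lower barrier.

Here the level is ωB97M-V/def2-TZVP//B3LYP-D3(BJ)/def2-SVP in the gas phase, energies are told in electronic energy and a barrier is measured from the separated molecules, save where something else is named. The blind forecast that the substituted carbon at nitrogen path would have the lower barrier does not hold: the barrier in electronic energy above the separated molecules at ωB97M-V/def2-TZVP//B3LYP-D3(BJ)/def2-SVP in the gas phase on the substituted carbon at nitrogen path, 12.2 kcal/mol, and that on the substituted carbon at carbon path, 13.0 kcal/mol, are about the same. Set side by side, the barrier in electronic energy above the separated molecules at ωB97M-V/def2-TZVP//B3LYP-D3(BJ)/def2-SVP in the gas phase of the substituted carbon at carbon path and that of the substituted carbon at nitrogen path lie 0.8 kcal/mol apart, which counts as about the same. In electronic energy, the substituted carbon at nitrogen path and the substituted carbon at carbon path lie too close to name a winner.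

The next question is how far each forming bond has come at each saddle point. Bond orders are Wiberg bond orders in the IAO basis, at B3LYP-D3(BJ)/def2-SVP. Take the pair C2-C5 and N7-C4: C2-C5 has covered 23% of the way to its product bond order at the transition state of the substituted carbon at carbon path, and N7-C4 has covered 28% of the way to its product bond order. At the transition state of the substituted carbon at carbon path, N7-C4 and C2-C5 are about equally far along. Now the pair C2-C4 and N7-C5: C2-C4 has covered 34% of the way to its product bond order at the transition state of the substituted carbon at nitrogen path, and N7-C5 has covered 15% of the way to its product bond order. At the transition state of the substituted carbon at nitrogen path, N7-C5 is less advanced than C2-C4.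

Across each pair as a whole, the mean share of their change in bond order that the two forming bonds have made at the transition state of the substituted carbon at nitrogen path, 24%, and that at the transition state of the substituted carbon at carbon path, 25%, are about the same. As for the place of the saddle points on their paths, the transition state is early in both paths. For the balance within each pair, the synchronicity at the transition state of the substituted carbon at nitrogen path, 0.61, is smaller than that at the transition state of the substituted carbon at carbon path, 0.92.

The two products come next. The reaction energy in electronic energy between the separate, relaxed molecules of the two sides at ωB97M-V/def2-TZVP//B3LYP-D3(BJ)/def2-SVP in the gas phase on the substituted carbon at carbon path, -64.1 kcal/mol, is lower than that on the substituted carbon at nitrogen path, -62.4 kcal/mol. The level used for the geometries has barriers of its own: the barrier in electronic energy above the separated molecules at B3LYP-D3(BJ)/def2-SVP in the gas phase on the substituted carbon at carbon path, 7.7 kcal/mol, is higher than that on the substituted carbon at nitrogen path, 5.6 kcal/mol.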